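`COC(=O)C[N+:5](=[CH2:1])[O-:8].CN(C)/[CH:9]=[CH:7]/C#N`

Read the two structures with me, group by group. On the left you have the nitrone. Its C1 is a methylene end, carrying two hydrogens, and it is double-bonded to N5. N5 holds the positive formal charge, and O8, attached to N5, holds the negative one. The third group on N5 is a methylene that leads to the ester group, so the ester sits one carbon away from N5. Now the alkene. C9 carries the dimethylamino group and one hydrogen; C7 carries the cyano group and one hydrogen. Here is the whole reaction as drawn: `COC(=O)C[N+:5](=[CH2:1])[O-:8].CN(C)/[CH:9]=[CH:7]/C#N>>COC(=O)C[N:5]1[CH2:1][C@@H:9](N(C)C)[C@H:7](C#N)[O:8]1`.

As drawn, from left to right, this step is a 1,3-dipolar cycloaddition of a nitrone to an alkene.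

Now take the drawing apart. You will find two bonds forming, C1-C9 and O8-C7. C1-N5 drops to a single bond, and C9-C7 drops to a single bond. On the right, N5, C1, C9, C7 and O8 make up a ring of five atoms, and C9 and C7 each bear four different groups. The dimethylamino group stays on C9, the cyano group stays on C7, and the ester arm stays on N5. The computed transition state is endo, with the cyano group on C7 as the reference group.

You need two conventions for the walk along the path. What follows is electronic energy at B3LYP-D3(BJ)/def2-SVP in the gas phase, with each barrier counted from the complex of the two partners, wherever nothing else is named. Bond orders are Wiberg bond orders in the IAO basis. The path has a single stage.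

Where does the transition state lie? The transition state comes at 51% of the stretch of the path in which the bonds change. Keep your eye on C1-C9 and O8-C7 at that point. 51% of the way along the stretch of the path in which the bonds change, the electronic energy at B3LYP-D3(BJ)/def2-SVP in the gas phase lies 26.4 kcal/mol above the complex of the two partners; C1-C9 measures 1.98 Å (bond order 0.53), O8-C7 measures 2.12 Å (0.34).

How high is that climb? Computed, you get a 26.4 kcal/mol barrier above the complex of the two partners, in electronic energy at B3LYP-D3(BJ)/def2-SVP in the gas phase. Beside it stands a 28.9 kcal/mol barrier above the complex of the two partners, in electronic energy at ωB97M-V/def2-TZVP//B3LYP-D3(BJ)/def2-SVP in the gas phase.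

How far have the bond changes come at that point? Judged by how far the bond changes have come at the transition state, 46% on average (under 40% early, over 60% late), the transition state is central; the per cent of the stretch says where it lies on the way, which is another measure.

Stay with C1-C9 and O8-C7 at the next point you need. 97% of the way along the stretch of the path in which the bonds change, the electronic energy at B3LYP-D3(BJ)/def2-SVP in the gas phase lies 5.4 kcal/mol above the complex of the two partners; C1-C9 measures 1.59 Å (bond order 0.92), O8-C7 measures 1.59 Å (0.84).

The point at 97% of that stretch is not the path's end: its energy stands 8.5 kcal/mol above the minimum at the product end of the path. Across the step, the calculation gives a reaction energy that comes to -3.1 kcal/mol between the minima at the two ends of the path, in electronic energy at B3LYP-D3(BJ)/def2-SVP in the gas phase. B3LYP-D3(BJ)/def2-SVP puts this step's reaction energy too high: on the same geometries ωB97M-V/def2-TZVP gives -12.1 kcal/mol.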